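`C/[N+:1]([O-:9])=[CH:6]/c1ccccc1F.C1[CH:2]=[CH:8]1`

A methyl group sits on N1 and a fluorinated phenyl ring on C6 in the reaction `C/[N+:1]([O-:9])=[CH:6]/c1ccccc1F.C1[CH:2]=[CH:8]1>>C[N:1]1[O:9][C@@H:8]2C[C@@H:2]2[C@H:6]1c1ccccc1F`. The step drawn here, read from left to right, is a 1,3-dipolar cycloaddition of a nitrone to an alkene. In the left-hand molecule, N1 carries a formal positive charge, is double-bonded to C6 and is single-bonded to O9, which carries a formal negative charge. C6 also bears one hydrogen, and the fluorine stands on the phenyl carbon next to the point of attachment. The partner is cyclopropene: a double bond joins C2 and C8, each of these atoms bears one hydrogen, and a methylene group bonded to both closes a three-membered ring. Two bonds form, C6-C2 and O9-C8. C6-N1 drops to a single bond, and C2-C8 drops to a single bond. In the product, the formal charges on N1 and O9 are gone, each of C2, C6 and C8 has four single bonds, and a new ring through N1, O9, C8, C2 and C6 shares C2-C8 with the three-membered ring. Both barriers count from the separated molecules, at B3LYP-D3(BJ)/def2-SVP in the gas phase, with geometries and harmonic frequencies of that level; in this class two molecules meet at the saddle point. The path computed for this step runs through the endo saddle point. At absolute zero the vibrations still hold energy, the zero-point energy; its change up to the saddle point corrects the electronic barrier. A correction of +1.1 kcal/mol leads from this step's barrier of 5.3 kcal/mol in electronic energy to 6.4 kcal/mol with zero-point energy. 319 steps of the class are counted: their median correction is +1.6 kcal/mol, and four of five run from +1.2 kcal/mol to +1.9 kcal/mol; this step's correction lies under that range. For a further step of the class: its electronic barrier plus 1.6 kcal/mol, margin 0.4 kcal/mol: enough in at least four of five counted steps. Applied here the rule yields 6.9 kcal/mol, the calculation 6.4 kcal/mol; that leaves 0.5 kcal/mol, which is outside the margin.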